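Let us begin at the reactant end of the path, with the two partners as drawn. Here is the reaction: `O=C1CC[N+:7](=[CH2:5])[N-:8]1.C/[CH:1]=[CH:9]\CC#N>>C[C@H:1]1[N:8]2C(=O)CC[N:7]2[CH2:5][C@H:9]1CC#N`. As drawn, from left to right, this step is a 1,3-dipolar cycloaddition of an azomethine imine to an alkene.

Take the partner on the left, `[CH2:5]=[N+:7]1CCC(=O)[N-:8]1`. Its five-membered ring holds a carbonyl carbon, two methylene carbons and the two nitrogen atoms N7 and N8. N7 carries the positive formal charge and a double bond to C5, a methylene carbon outside the ring. N8 carries the negative formal charge and is bonded to N7 and to the carbonyl carbon. Now the partner on the right, `C/[CH:1]=[CH:9]\CC#N`. Its double bond joins C1, which bears the methyl group, to C9, which bears a methylene carbon with the cyano group on it.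

The drawing tells you which bonds must change. C5-C9 forms, and N8-C1 forms. C5-N7 drops to a single bond, and C9-C1 drops to a single bond. The two new bonds close a new ring through C1, C9, C5, N7 and N8. The drawn product, `C[C@@H]1[C@H](CC#N)CN2CCC(=O)N12`, holds two fused five-membered rings.

You need two conventions before we walk along the path. Bond orders are Wiberg bond orders in the IAO basis and charges are IAO charges. Energies are given in electronic energy at B3LYP-D3(BJ)/def2-SVP in the gas phase and a barrier is counted from the complex of the two partners, unless something else is named. This step's numbers are for its endo transition state, which lies above the exo one.

Now put your eye on the atom pairs C5 and C9, and N8 and C1: once 3% of the stretch of the path in which the bonds change lies behind, the electronic energy at B3LYP-D3(BJ)/def2-SVP in the gas phase has come to 7.2 kcal/mol above the complex of the two partners; C5-C9 measures 2.78 Å (bond order 0.06), N8-C1 measures 2.62 Å (0.06).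

Where does the transition state lie? The transition state is reached at 47% of the stretch of the path in which the bonds change. How far have the bond changes come there? Judged by how far the bond changes have come at the transition state, 38% on average (under 40% early, over 60% late), the transition state is early; the per cent of the stretch says where it lies on the way, which is another measure. And how high does it stand? The climb comes out as a 17.7 kcal/mol barrier in electronic energy above the complex of the two partners at B3LYP-D3(BJ)/def2-SVP in the gas phase. Beside that stands a 21.9 kcal/mol barrier in electronic energy above the complex of the two partners at ωB97M-V/def2-TZVP//B3LYP-D3(BJ)/def2-SVP in the gas phase.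

Along the path the bonds change in one stage.

Look again at C5-C9 and N8-C1, and keep the energy in view: once 77% of the stretch of the path in which the bonds change lies behind, the electronic energy at B3LYP-D3(BJ)/def2-SVP in the gas phase has come to 1.8 kcal/mol above the complex of the two partners; C5-C9 measures 1.71 Å (bond order 0.87), N8-C1 measures 1.91 Å (0.68).

The path goes on beyond the point at 77% of that stretch: the energy there is still 31.0 kcal/mol above the minimum at the product end of the path. The calculation gives a -29.2 kcal/mol reaction energy in electronic energy between the minima at the two ends of the path at B3LYP-D3(BJ)/def2-SVP in the gas phase.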